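Two bonds have to be made in `C/[N:2]=[N+:5](\C)[N-:1]C(=O)C(F)(F)F.CO[C:8](C)=[CH2:4]>>CO[C@@:8]1(C)[N:2](C)[N:5](C)[N:1](C(=O)C(F)(F)F)[CH2:4]1`: N2-C8 and N1-C4. As drawn, from left to right, this step is a 1,3-dipolar cycloaddition of an azimine to an alkene. Nothing has to be cut through entirely. N2-N5 drops to a single bond, and C8-C4 drops to a single bond.

The azimine `C/[N:2]=[N+:5](\C)[N-:1]C(=O)C(F)(F)F` is an open chain of three nitrogen atoms, N2, N5 and N1. N2 is a terminal nitrogen that carries a methyl group and is joined by the double bond to N5. N5, the middle atom, carries a methyl group of its own and the formal positive charge. N1, at the other terminus, carries the formal negative charge and a trifluoroacetyl group, attached through its carbonyl carbon. The alkene `[CH2:4]=[C:8](C)OC` has two unlike ends. C8 carries a methoxy group, attached through oxygen, and a methyl group, while C4 is a methylene end with two hydrogen atoms. The pairing as drawn joins the methyl-bearing terminus N2 to the substituted carbon C8, and the acylated terminus N1 to the methylene end C4. At the saddle point the reacting atoms form a ring of five atoms, and the arrangement is exo, with the methyl group on C8 as the reference group.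

New in the product `CO[C@:8]1(C)[CH2:4][N:1](C(=O)C(F)(F)F)[N:5](C)[N:2]1C` is a saturated ring of five atoms, three nitrogens and two carbons, in which both formal charges are gone. C8 now bears four different substituents, N2, C4, the methoxy group and the methyl group, and is a stereocentre, and C4 is a ring methylene bonded to N1.

Both barriers count from the separated molecules, at B3LYP-D3(BJ)/def2-SVP, with geometries and harmonic frequencies of that level, as ideal gases at 298.15 K and 1 atm each; in this class two molecules meet at the saddle point. To the electronic barrier are added the changes in zero-point energy and thermal enthalpy and the entropy term, which is minus the temperature times the change in entropy. The electronic barrier of this step, 8.1 kcal/mol, becomes 23.1 kcal/mol in free energy: the correction amounts to +15.0 kcal/mol. At the saddle point the two partners travel and tumble as one body; the free motion that is lost shows in the entropy term, +14.6 kcal/mol by itself. The class is counted over 198 steps: their median correction is +15.4 kcal/mol, and four in five of them fall between +14.1 kcal/mol and +16.4 kcal/mol; the step told here lies inside that range. Adding 15.4 kcal/mol to the electronic barrier of each of these steps gave the one in free energy to within 1.3 kcal/mol in at least four cases in five: the margin to keep. This step's own sum, 23.5 kcal/mol, misses the computed 23.1 kcal/mol by 0.4 kcal/mol: inside the margin. B3LYP-D3(BJ)/def2-SVP puts this step's electronic barrier too low: on the same geometries ωB97M-V/def2-TZVP gives 16.9 kcal/mol.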